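Start at the reactant end of the path, with every bond still as drawn on the left of the arrow. Here is the reaction: `CCC(=O)c1ccc([N:8]2[CH2:2][C:7]2(C#N)C#N)cc1>>CCC(=O)c1ccc([N+:8](=[CH2:2])[C-:7](C#N)C#N)cc1`. The reactant holds a three-membered ring made of one nitrogen and two carbons. Its atoms are N8, C2 and C7. N8 is the ring nitrogen, and it also carries a benzene ring. C2 is a plain methylene carbon with two hydrogens. C7 carries two cyano groups and no hydrogen. Across the benzene ring, para to N8, sits a propanoyl group, a ketone with an ethyl chain. That ketone and both cyano groups are drawn alike on the two sides of the arrow.

Now read the right-hand side. The three-membered ring is gone. N8 carries a formal plus charge and a double bond to C2. C7 carries a formal minus charge and stays joined to N8 and to its two cyano groups. The two charges cancel, so the molecule stays neutral overall. No atom comes in or leaves: one molecule goes to one molecule. As drawn, from left to right, this step is a ring opening of an aziridine to an azomethine ylide. Comparing the two sides, C7-C2 breaks. N8-C2 rises to a double bond.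

Before any number, a word on what the figures mean: energies are given in electronic energy at B3LYP-D3(BJ)/def2-SVP in the gas phase, unless something else is named, and a barrier is counted from the minimum at the reactant end of the path. Likewise, the bond orders are of Wiberg's kind, in the IAO basis and the charges are IAO charges.

The bond to watch is C7-C2: at 2% of the stretch of the path in which the bonds change the electronic energy at B3LYP-D3(BJ)/def2-SVP in the gas phase is 8.6 kcal/mol above the minimum at the reactant end of the path, with C7-C2 at 1.60 Å (bond order 0.86). Along the path the bonds change in one stage. At what point on the path does C7-C2 get to the middle of its change? C7-C2 reaches half of its change at 58% of the stretch of the path in which the bonds change. Where does the transition state lie? The transition state comes at 64% of that stretch. And how does that position read against the bond changes? Judged by how far the bond changes have come, the transition state is central. How high is the climb to it? The calculation gives a barrier in electronic energy above the minimum at the reactant end of the path at B3LYP-D3(BJ)/def2-SVP in the gas phase that comes to 24.7 kcal/mol, next to a barrier in electronic energy above the minimum at the reactant end of the path at ωB97M-V/def2-TZVP//B3LYP-D3(BJ)/def2-SVP in the gas phase that comes to 32.8 kcal/mol.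

Look once more at C7-C2: at 99% of the stretch of the path in which the bonds change the electronic energy at B3LYP-D3(BJ)/def2-SVP in the gas phase is 20.4 kcal/mol above the minimum at the reactant end of the path, with C7-C2 at 2.20 Å (bond order 0.27). At 99% of that stretch the path is not yet at its end: the energy there lies 20.5 kcal/mol above the minimum at the product end of the path. The step comes with a reaction energy in electronic energy between the minima at the two ends of the path at B3LYP-D3(BJ)/def2-SVP in the gas phase that comes to -0.1 kcal/mol. On the same geometries the more reliable ωB97M-V/def2-TZVP gives this step a reaction energy of +7.7 kcal/mol. In electronic energy the step is therefore uphill, not downhill.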